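The reaction as drawn is `FC(F)(F)[C:3]#[N+:1][O-:7].CN(C)C(=O)[C:2]#[N:5]>>CN(C)C(=O)[c:2]1[o:7][n:1][c:3](C(F)(F)F)[n:5]1`, with a trifluoromethyl group on C3 of the first reactant and a dimethylamide carbonyl on C2 of the second. As drawn, from left to right, this step is a 1,3-dipolar cycloaddition of a nitrile oxide to a nitrile.

In the nitrile oxide, C3 is joined by a triple bond to N1, and N1 is joined to O7. These three atoms form an unbranched chain with C3 and O7 at its ends. N1 bears a formal positive charge and O7 a formal negative charge. The only other neighbour of C3 is the trifluoromethyl carbon, which holds three fluorine atoms. In the nitrile, C2 is joined by a triple bond to N5, which bears no substituent. The other neighbour of C2 is the carbonyl carbon of the dimethylamide group, whose nitrogen carries two methyl groups. Neither reacting carbon bears a hydrogen. The bonds within the trifluoromethyl and dimethylamide groups are drawn alike on both sides of the arrow, and neither group appears among the bonds that change.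

Two bonds form, and each joins an end of the chain in the nitrile oxide to an atom of the nitrile. C3-N5 forms between the carbon of the nitrile oxide and the nitrogen of the nitrile. O7-C2 forms between the oxygen of the nitrile oxide and the carbon of the nitrile. C3-N1, a triple bond in the reactant, is drawn as a double bond in the product, and N5-C2 likewise passes from a triple to a double bond. The product carries no formal charges. Its new ring runs through O7, N1, C3, N5 and C2, with O7 now bonded to both N1 and C2, and with the trifluoromethyl group on C3 and the dimethylamide carbonyl on C2.

Both barriers count from the separated molecules, at B3LYP-D3(BJ)/def2-SVP, with geometries and harmonic frequencies of that level, as ideal gases at 298.15 K and 1 atm each; in this class two molecules meet at the saddle point. From electronic to Gibbs free energy a barrier adds three changes: zero-point energy, thermal enthalpy, and entropy times minus the temperature. In electronic energy 8.6 kcal/mol, in free energy 22.1 kcal/mol: this reaction's correction comes to +13.5 kcal/mol. Two molecules become one unit at the saddle point, so free motion turns into vibration: the entropy term alone comes to +13.4 kcal/mol. 56 reactions of the class are counted: their median correction is +12.7 kcal/mol, and four of five run from +11.7 kcal/mol to +13.6 kcal/mol; here it lies inside that range. Adding 12.7 kcal/mol to the electronic barrier of each of these reactions gave the one in free energy to within 1.0 kcal/mol in at least four cases in five: the margin to keep. Here: 8.6 kcal/mol plus 12.7 kcal/mol makes 21.3 kcal/mol, against 22.1 kcal/mol computed: 0.8 kcal/mol apart, inside the margin.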